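Bonds made and broken, read by their atom labels from `C[N+:1]([C-:5](c1ccc(Br)cc1)[CH:6]=[CH2:8])=[CH2:4]>>C[N:1]1[C:5](c2ccc(Br)cc2)=[CH:6][CH2:8][CH2:4]1`: C4-C8 is made, and no link between two atoms is broken. The step drawn here, read from left to right, is a 1,5-electrocyclisation of a C-vinyl azomethine ylide. On the left stands an open chain, neutral overall, with a formal positive charge on N1 and a formal negative charge on the neighbouring atom C5. N1 bears a methyl group, a single bond to C5 and a double bond to C4, a methylene carbon. C5 bears a para-bromophenyl group and C6, a carbon with one hydrogen that is double-bonded to the methylene carbon C8. The two carbons that meet stand at the two ends of the five-atom chain C4, N1, C5, C6, C8. On the right stands a five-membered ring of these same atoms, with a formal charge on none of them. The new bond C4-C8 joins the two methylene carbons and closes that ring. N1-C4 drops to a single bond, and C6-C8 drops to a single bond. C5-C6 rises to a double bond, which places the ring's one double bond at the carbon with the para-bromophenyl group. Reaction energies are differences between the reactant and the product, each at its lowest located minimum; the geometries come from B3LYP-D3(BJ)/def2-SVP and stay the same at both levels; the energies are electronic, in the gas phase. This step's reaction energy is -38.4 kcal/mol at B3LYP-D3(BJ)/def2-SVP and -46.5 kcal/mol at ωB97M-V/def2-TZVP: a shift of -8.1 kcal/mol. Among the 124 steps counted for this class, the same change of level shifts the reaction energy by -6.4 kcal/mol in the median, by -8.1 kcal/mol to -3.9 kcal/mol in eight of ten; this step, one of those counted, lies at the lower end of that span. For a further step of this class, the class's rule gives that step's reaction energy at ωB97M-V/def2-TZVP as the one at B3LYP-D3(BJ)/def2-SVP less 6.4 kcal/mol, with a margin of 2.5 kcal/mol, that span's farthest reach from its median; it is the shift's spread that the margin measures: how near either level comes to the true value is another matter. Worked on this step, -38.4 kcal/mol less 6.4 kcal/mol makes -44.8 kcal/mol; the value computed at ωB97M-V/def2-TZVP is -46.5 kcal/mol, 1.7 kcal/mol away, inside the margin.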